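A forecaster working blind could see the structures, the bonds that change, the level, the medium and the question asked, and could see no number of the calculation. The step as drawn is `C/[N:9]=[C:5](CC#N)/[CH:6]=[C:3](/C)[O:7][C:1](C)=O>>C[N:9](/[C:5](CC#N)=[CH:6]\[C:3](C)=[O:7])[C:1](C)=O`. As drawn, from left to right, this step is a 1,5-shift of an acyl group from oxygen to nitrogen.

On the left, O7 carries the acetyl group, whose carbonyl carbon is C1. O7 is also bonded to C3, which bears a methyl group and is double-bonded to C6. C6 is bonded to C5, which bears the cyanomethyl group and is double-bonded to N9, and N9 bears a methyl group. On the right, C1 and its acetyl group stand on N9, O7 is a carbonyl oxygen on C3, and C5 and C6 share the double bond. Six bonds are involved: N9-C1 forms, O7-C1 breaks, C5-C6 rises to a double bond, C3-O7 rises to a double bond, N9-C5 drops to a single bond and C6-C3 drops to a single bond.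

The forecaster reasoned that the chain running from N9 round to C1 would close into a cyclic arrangement at the transition state. It thought the conjugated backbone would hold these atoms roughly in one plane, and it expected the cyclic geometry to be comfortable to reach. The forecaster judged the lone pair on N9 to be the nucleophile and C1 to be a moderately good acceptor. It reasoned that the developing carbon-oxygen double bond should assist the departure of O7. The forecaster thought the cyanomethyl group on C5 would slightly weaken N9 as a nucleophile and raise the barrier a little. It expected the conversion of ester and imine into amide and conjugated ketone to be distinctly downhill. At the saddle point, N9-C1 was expected to be largely formed, and O7-C1 was expected to be clearly stretched but far from broken. The forecaster concluded that a downhill step through an organised cyclic geometry should have a central transition state, and it guessed a figure for the barrier and for each of the two lengths.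

The calculation opens with the shape of the path. The path has a single stage, and its saddle point has a single imaginary frequency of 256i cm-1.

Energies are given in electronic energy at ωB97M-V/def2-TZVP//B3LYP-D3(BJ)/def2-SVP in the gas phase, unless something else is named, and a barrier is counted from the minimum at the reactant end of the path. The step as a whole comes with a reaction energy in electronic energy between the minima at the two ends of the path at ωB97M-V/def2-TZVP//B3LYP-D3(BJ)/def2-SVP in the gas phase that comes to -12.7 kcal/mol. On the geometries optimised at B3LYP-D3(BJ)/def2-SVP, the saddle point's and those of the minima on both sides, the barrier in electronic energy above the minimum at the reactant end of the path in the gas phase comes to 3.7 kcal/mol at B3LYP-D3(BJ)/def2-SVP, 4.7 kcal/mol at B3LYP/6-31G(d), 4.3 kcal/mol at ωB97X-D/def2-SVP, 5.8 kcal/mol at ωB97X-D/def2-TZVP and 5.3 kcal/mol at ωB97M-V/def2-TZVP. The blind forecast of 24.0 kcal/mol for the barrier in electronic energy above the minimum at the reactant end of the path at ωB97M-V/def2-TZVP//B3LYP-D3(BJ)/def2-SVP in the gas phase was 18.7 kcal/mol too high.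

The geometry of the saddle point is the next question, beginning on the nitrogen side of C1. The optimised structures give N9-C1 measuring 1.42 Å at the product end of the path and N9-C1 measuring 1.86 Å at the transition state. The forecast of 1.95 Å for N9-C1 was 0.09 Å too long, which counts as a hit.

On the oxygen side, the structures give O7-C1 measuring 1.40 Å at the reactant end of the path and O7-C1 measuring 1.58 Å at the transition state. The forecast of 1.70 Å for O7-C1 was 0.12 Å too long, which counts as a hit.

The motion across the saddle point involves both of these bonds. N9-C1 makes up 73% of the stretching of the two forming and breaking bonds in the imaginary mode, while O7-C1 makes up 27% of the stretching of the two forming and breaking bonds in the imaginary mode.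

The charges are IAO charges and the bond orders are of Wiberg's kind, in the IAO basis, at B3LYP-D3(BJ)/def2-SVP. For the two bonds at C1, the saddle point shows N9-C1 with a bond order of 0.45 at the transition state and O7-C1 with a bond order of 0.65. The two bonds drawn double on the right show C5-C6 with a bond order of 1.21 and C3-O7 with a bond order of 1.27. The two bonds drawn double on the left show N9-C5 with a bond order of 1.64 and C6-C3 with a bond order of 1.48.

The charges on the three atoms at the centre of the transfer complete the description. The nitrogen has N9 with a charge of -0.27 e at the reactant end of the path and N9 with a charge of -0.18 e at the transition state. The oxygen has O7 with a charge of -0.32 e at the reactant end of the path and O7 with a charge of -0.35 e at the transition state. The acetyl carbon has C1 with a charge of 0.55 e at the reactant end of the path and C1 with a charge of 0.51 e at the transition state.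

How far the transfer has come at the saddle point is the remaining question. N9-C1 stands at 40% of its change in bond order, and O7-C1 stands at 31% of its change in bond order. On average the two forming and breaking bonds stand at 35% of their change in bond order, with a synchronicity of 0.88 at the transition state. The blind forecast that the transition state would be central does not hold: the transition state is early.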